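`Br[C:8]#[N+:6][O-:2].O=C1C=CC(=O)[CH:4]=[C:5]1Cl`

Both reactions join the same bromonitrile oxide, `[O-:2][N+:6]#[C:8]Br`, to a substituted quinone ring across the double bond between C4 and C5. In the chloro member the partner is `O=C1C=CC(=O)[C:5](Cl)=[CH:4]1`, with chlorine on C5; in the acetyl member it is `CC(=O)[C:5]1=[CH:4]C(=O)C=CC1=O`, with an acetyl group on C5. C4 carries a hydrogen in both. The drawn products show C8 of the dipole forming a new bond to C5 and O2 forming a new bond to C4. The varied group sits directly on an atom that gains a bond, and C4 is its neighbour.

From the structures alone, the forecaster reasoned that the acetyl group would extend the acceptor system of the quinone and lower its accepting orbital. The forecaster expected chlorine to activate the ring much less. The forecaster also argued that the acetyl group would reinforce the polarity of the addition. The size of the acetyl group should cost something at C5, and the forecaster judged that this cost would weigh less than the electronic gain. The forecaster concluded that the acetyl member would have the lower barrier and that the chloro member would trail by an estimated gap.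

The level is ωB97M-V/def2-TZVP//B3LYP-D3(BJ)/def2-SVP in the gas phase and the energies are given in electronic energy, unless something else is named; a barrier is counted from the separated molecules. The blind forecast that the acetyl member would have the lower barrier holds: the barrier in electronic energy above the separated molecules at ωB97M-V/def2-TZVP//B3LYP-D3(BJ)/def2-SVP in the gas phase for the chloro member, 10.0 kcal/mol, is higher than that for the acetyl member, 5.6 kcal/mol. As for the size of the gap, the blind forecast of 2.0 kcal/mol for the gap by which the acetyl member would lie below the other, both barriers taken in electronic energy above the separated molecules at ωB97M-V/def2-TZVP//B3LYP-D3(BJ)/def2-SVP in the gas phase, came out 2.4 kcal/mol too small. With the acetyl group on C5 in place of chlorine, the barrier in electronic energy above the separated molecules at ωB97M-V/def2-TZVP//B3LYP-D3(BJ)/def2-SVP in the gas phase of the acetyl member lies 4.4 kcal/mol below that of the chloro member.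

The transition states are the next place to look. For them, the charges are IAO charges and the bond orders are of Wiberg's kind, in the IAO basis, at B3LYP-D3(BJ)/def2-SVP. The group stands on C5, and the bond that forms there is C8-C5. In the optimised structures, C8-C5 at the transition state of the chloro member, 2.19 Å, is shorter than that bond at the transition state of the acetyl member, 2.26 Å. Attention then moves to C4, the neighbour of the group, where O2 is arriving. Here O2-C4 at the transition state of the chloro member, 2.22 Å, is longer than that bond at the transition state of the acetyl member, 2.17 Å. How evenly do the two bonds change in the acetyl member? At the transition state of the acetyl member, O2-C4 and C8-C5 are about equally far along. As for the position of the saddle point on the path, the transition state is early in both members.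

Both products carry a new five-membered ring. Where the step ends, the reaction energy in electronic energy between the separate, relaxed molecules of the two sides at ωB97M-V/def2-TZVP//B3LYP-D3(BJ)/def2-SVP in the gas phase for the chloro member, -43.5 kcal/mol, is higher than that for the acetyl member, -47.3 kcal/mol.

The atoms of the dipole come next. The two members are about the same in the charge on C8 and the charge on O2, all at the transition state. The two quinone carbons remain. At the atom bearing the varied group, the charge on C5 at the transition state of the acetyl member, -0.11 e, is more negative than that at the transition state of the chloro member, -0.06 e. At the neighbouring atom, the charge on C4 at the transition state of the acetyl member, -0.09 e, is more positive than that at the transition state of the chloro member, -0.14 e. Does the charge on C4 at the transition state go along with the barrier in this pair?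

In this pair the lower barrier in electronic energy above the separated molecules at ωB97M-V/def2-TZVP//B3LYP-D3(BJ)/def2-SVP in the gas phase goes with the less negative charge on C4 at the transition state.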